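In `C[N:6]=[N+:1]=[N-:8].O=[N+]([O-])c1ccc([N:2]=[C:4]=O)cc1>>C[n:6]1[n:1][n:8][n:2](-c2ccc([N+](=O)[O-])cc2)[c:4]1=O` two bonds have to form: N6-C4 and N8-N2. Nothing breaks outright. C4-N2 drops to a single bond. N6-N1 drops to a single bond too. The step drawn here, read from left to right, is a 1,3-dipolar cycloaddition of an organic azide to an isocyanate. Partner A is `C[N:6]=[N+:1]=[N-:8]`, which bears N1, N6 and N8, and partner B is `O=[C:4]=[N:2]c1ccc([N+](=O)[O-])cc1`, which bears N2 and C4.

I read the groups next. Partner A is a chain of three nitrogens, with N1 in the middle and N6 and N8 at the ends. N6 carries the methyl group. As drawn, N1 bears a plus charge and N8 a minus charge. In the product ring these formal charges are gone. In partner B, N2 carries the aryl ring, with the nitro group at its para position. C4 keeps its double bond to oxygen and takes N6 as a third neighbour. The new ring holds five atoms: N6, N1, N8, N2 and C4.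

Three questions are open. Does an intermediate lie on the way? Which new bond comes first? Which partner gives electrons?

I start with the shape of the path. The path runs in one stage. So there is one saddle point to look at. What kind of point is it? I find a single imaginary frequency of 321i cm-1. Which bond does the stretching in that mode? N6-C4 makes up 34% of the stretching of the two forming bonds in the imaginary mode, and N8-N2 makes up 66% of the stretching of the two forming bonds in the imaginary mode.

Now the geometry of that structure. The optimised structure has 1.69 Å for N6-C4 and 2.42 Å for N8-N2 at the transition state. The closed ring has an N6-C4 distance of 1.39 Å at the product end of the path and an N8-N2 distance of 1.37 Å.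

Distances alone give me no scale, so I turn to bond orders. The charges are IAO charges and the bond orders are of Wiberg's kind, in the IAO basis, at B3LYP-D3(BJ)/def2-SVP. The saddle point carries an N6-C4 bond order of 0.59 at the transition state and an N8-N2 bond order of 0.17. How far has each bond come? N6-C4 stands at 54% of its change in bond order, and N8-N2 stands at 15% of its change in bond order. Along the path N6-C4 changes before N8-N2. What about the bonds that lose order? The same structure holds an N6-N1 bond order of 1.36 at the transition state and a C4-N2 bond order of 1.55. Where on the path does this point lie? On average the two forming bonds stand at 34% of their change in bond order. This is an early transition state.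

Next, the electrons. Partner A has given up 0.37 e of charge at the transition state, and partner B has taken up 0.37 e of charge at the transition state.

Now the energies. The setting, unless another is named: electronic energy, ωB97M-V/def2-TZVP//B3LYP-D3(BJ)/def2-SVP, the gas phase, with a barrier measured from the complex of the two partners. The frontier orbitals speak to the electron question as well. The gap from the HOMO of partner B to the LUMO of partner A at B3LYP-D3(BJ)/def2-SVP, 6.7 eV, is larger than the gap from the HOMO of partner A to the LUMO of partner B at B3LYP-D3(BJ)/def2-SVP, 4.3 eV.

What does it cost to bend each partner into shape? The electronic distortion energy of partner B at B3LYP-D3(BJ)/def2-SVP in the gas phase, 31.2 kcal/mol, is larger than that of partner A, 14.6 kcal/mol. Against that cost I set an electronic interaction energy of -30.9 kcal/mol between the two distorted partners at the transition state at B3LYP-D3(BJ)/def2-SVP in the gas phase.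

How high is the barrier? The calculation gives a barrier of 21.8 kcal/mol in electronic energy above the complex of the two partners at ωB97M-V/def2-TZVP//B3LYP-D3(BJ)/def2-SVP in the gas phase.

Where does the step end? The path closes with a reaction energy of -29.0 kcal/mol in electronic energy between the minima at the two ends of the path at ωB97M-V/def2-TZVP//B3LYP-D3(BJ)/def2-SVP in the gas phase.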